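The diene `[CH2:8]=[CH:7]/[CH:2]=[CH:3]/C(F)(F)F` carries a trifluoromethyl group on C3, one end of its four-carbon chain C3, C2, C7, C8; the other end, C8, is a plain methylene end. The alkene `N#C/[CH:5]=[CH:4]\C#N` bears one cyano group on C4 and one on C5, both on the same side of the double bond.

Which bonds must change to give `N#C[C@H:4]1[C@@H:5](C#N)[CH2:8][CH:7]=[CH:2][C@@H:3]1C(F)(F)F`? C8-C5 forms and C3-C4 forms. C8-C7, C2-C3 and C5-C4 each drop to a single bond, and C7-C2 rises to a double bond. The product is a cyclohexene in which the carbon with the trifluoromethyl group stands next to a carbon with a cyano group.

What shape does the saddle point have? The six reacting atoms form a ring of six there, and the arrangement is exo.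

How high is the climb to that point? A convention comes ahead of any number: energies are given in electronic energy at B3LYP-D3(BJ)/def2-SVP in the gas phase, unless something else is named, and a barrier is counted from the separated molecules. On its own optimised structures the calculation gives a 14.2 kcal/mol barrier in electronic energy above the separated molecules at B3LYP-D3(BJ)/def2-SVP in the gas phase. For the whole step it returns a reaction energy in electronic energy between the separate, relaxed molecules of the two sides at B3LYP-D3(BJ)/def2-SVP in the gas phase that comes to -45.0 kcal/mol.

What does the dispersion term contribute to this number? With the term left out, the same structures show a 24.8 kcal/mol barrier in electronic energy above the separated molecules at B3LYP/def2-SVP//B3LYP-D3(BJ)/def2-SVP in the gas phase. Put as a shift, at B3LYP-D3(BJ)/def2-SVP, in electronic energy, the D3(BJ) dispersion term lowers the barrier, counted from the separated molecules, by 10.7 kcal/mol.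

What comes of keeping the term and changing the basis set? The single points yield an 18.6 kcal/mol barrier in electronic energy above the separated molecules at B3LYP-D3(BJ)/def2-TZVP//B3LYP-D3(BJ)/def2-SVP in the gas phase. In electronic energy in the gas phase, the change from B3LYP-D3(BJ)/def2-SVP to B3LYP-D3(BJ)/def2-TZVP//B3LYP-D3(BJ)/def2-SVP raises the barrier, counted from the separated molecules, by 4.4 kcal/mol. The step as a whole then has a reaction energy in electronic energy between the separate, relaxed molecules of the two sides at B3LYP-D3(BJ)/def2-TZVP//B3LYP-D3(BJ)/def2-SVP in the gas phase that comes to -36.5 kcal/mol.

What does another functional with that same triple-zeta basis set say? Here the result is a 15.5 kcal/mol barrier in electronic energy above the separated molecules at PBE0-D3(BJ)/def2-TZVP//B3LYP-D3(BJ)/def2-SVP in the gas phase. In electronic energy in the gas phase, the change from B3LYP-D3(BJ)/def2-SVP to PBE0-D3(BJ)/def2-TZVP//B3LYP-D3(BJ)/def2-SVP raises the barrier, counted from the separated molecules, by 1.3 kcal/mol.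

Two levels remain, which share a functional and differ in basis set. One of them has a 15.5 kcal/mol barrier in electronic energy above the separated molecules at M06-2X/6-31G(d)//B3LYP-D3(BJ)/def2-SVP in the gas phase. In electronic energy in the gas phase, the change from B3LYP-D3(BJ)/def2-SVP to M06-2X/6-31G(d)//B3LYP-D3(BJ)/def2-SVP raises the barrier, counted from the separated molecules, by 1.4 kcal/mol.

And the other of the pair? It comes out with a 17.8 kcal/mol barrier in electronic energy above the separated molecules at M06-2X/6-311+G(d,p)//B3LYP-D3(BJ)/def2-SVP in the gas phase. In electronic energy in the gas phase, the change from B3LYP-D3(BJ)/def2-SVP to M06-2X/6-311+G(d,p)//B3LYP-D3(BJ)/def2-SVP raises the barrier, counted from the separated molecules, by 3.7 kcal/mol. Outside that comparison, ωB97M-V/def2-TZVP, which benchmarks usually find more accurate, gives this step a barrier of 20.7 kcal/mol and a reaction energy of -48.0 kcal/mol on the same geometries.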